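`Cc1ccc([N:4]=[N+:9]=[N-:8])cc1.C/[CH:7]=[CH:2]\[N+](=O)[O-]`

We start with what sits on the reacting atoms. In the azide, N4 carries a benzene ring, and that ring has a methyl group para to the nitrogen. N9 stands in the middle of the three-nitrogen chain and bears the formal plus charge, while N8 at the terminus bears nothing but the formal minus charge. In the alkene, C2 carries the nitro group and C7 carries a methyl group, and each of the two has one hydrogen.

Now we write the step across the board: `Cc1ccc([N:4]=[N+:9]=[N-:8])cc1.C/[CH:7]=[CH:2]\[N+](=O)[O-]>>Cc1ccc([N:4]2[N:9]=[N:8][C@H:7](C)[C@@H:2]2[N+](=O)[O-])cc1`. The step drawn here, read from left to right, is a 1,3-dipolar cycloaddition of an azide to an alkene.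

Reading across the arrow, N4-C2 forms and N8-C7 forms, so the two ends of the nitrogen chain land on the two alkene carbons and a ring closes. Counting round it we pass N4, N9, N8, C7 and C2, which makes five atoms. The nitro-bearing C2 ends up on the aryl-bearing N4, and the methyl-bearing C7 ends up on the bare N8. In the drawn product, N4-N9 drops to a single bond, C2-C7 drops to a single bond, and the formal charges on N9 and N8 are gone.

We agree on our terms for the walk along the path: the level is B3LYP-D3(BJ)/def2-SVP in the gas phase, the energies are given in electronic energy and a barrier is counted from the complex of the two partners, unless something else is named. Also, by bond order is meant the Wiberg bond order in the IAO basis.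

Our eye goes to N4-C2 and N8-C7. 4% of the way along the stretch of the path in which the bonds change, the electronic energy at B3LYP-D3(BJ)/def2-SVP in the gas phase lies 8.7 kcal/mol above the complex of the two partners; N4-C2 measures 2.54 Å (bond order 0.05), N8-C7 measures 2.48 Å (0.08).

Where does the transition state lie? 43% of the stretch of the path in which the bonds change lies before the transition state.

How far have the bond changes come there? Judged by how far the bond changes have come at the transition state, 38% on average (under 40% early, over 60% late), the transition state is early; the per cent of the stretch says where it lies on the way, which is another measure.

And how high does the path reach? The climb comes to a barrier of 19.3 kcal/mol at B3LYP-D3(BJ)/def2-SVP in the gas phase, in electronic energy, above the complex of the two partners. For the same climb, the calculation also offers a barrier of 23.2 kcal/mol at ωB97M-V/def2-TZVP//B3LYP-D3(BJ)/def2-SVP in the gas phase, in electronic energy, above the complex of the two partners.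

Do N4-C2 and N8-C7 change together or one after the other? Along the path N8-C7 changes before N4-C2. The path runs in one stage.

We return to N4-C2 and N8-C7 once more. 74% of the way along the stretch of the path in which the bonds change, the electronic energy at B3LYP-D3(BJ)/def2-SVP in the gas phase lies 6.9 kcal/mol above the complex of the two partners; N4-C2 measures 1.86 Å (bond order 0.67), N8-C7 measures 1.60 Å (0.86). The point at 74% of that stretch is not the path's end: its energy stands 29.1 kcal/mol above the minimum at the product end of the path. The calculation gives a -22.2 kcal/mol reaction energy at B3LYP-D3(BJ)/def2-SVP in the gas phase, in electronic energy, between the minima at the two ends of the path.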